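Let us put the step on the board: `COc1ccc([S@:2](=O)[O:6][C:5](C)(C)[C:9]#[CH:3])cc1>>COc1ccc([S@@:2](=O)([CH:3]=[C:9]=[C:5](C)C)=[O:6])cc1`. We have one bond to make, C3-S2, and one bond to break, C5-O6. Let us read the labels along the chain on the left. S2 carries the aryl ring and its own oxo oxygen, O6 links S2 to C5, C5 bears two methyl groups, and C9 joins C5 to C3, the terminal carbon with its hydrogen. On the right, S2 is bonded to C3 and O6 stands on S2 alone. O6-S2 rises to a double bond, C9-C5 rises to a double bond, and C3-C9, drawn triple on the left, is drawn double on the right. The step drawn here, read from left to right, is a [2,3] rearrangement of a propargyl sulfinate to an allenyl sulfone. Five atoms take part in this: S2, O6, C5, C9 and C3. At the saddle point these reacting atoms form a ring of five atoms.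

We locate that saddle point and the minima on both sides at B3LYP-D3(BJ)/def2-SVP in gas phase, the geometry's own level. Every other level on our board is a single point on those same geometries. Two questions stand open. How high is the saddle point above the reactant, and what energy lies between the two sides? And how far do those numbers differ from level to level?

For everything that comes now, energies are given in electronic energy at B3LYP-D3(BJ)/def2-SVP in the gas phase, unless something else is named, and a barrier is counted from the reactant at its lowest located minimum. The climb comes out as a barrier of 29.7 kcal/mol in electronic energy above the reactant at its lowest located minimum at B3LYP-D3(BJ)/def2-SVP in the gas phase. For the balance of the step we have a -2.5 kcal/mol reaction energy in electronic energy between the separate, relaxed molecules of the two sides at B3LYP-D3(BJ)/def2-SVP in the gas phase.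

Now we keep the structures and turn to B3LYP/6-31G(d). What does this level make of the climb? The calculation arrives at a barrier of 28.9 kcal/mol in electronic energy above the reactant at its lowest located minimum at B3LYP/6-31G(d)//B3LYP-D3(BJ)/def2-SVP in the gas phase. The balance of the step stands at a -6.0 kcal/mol reaction energy in electronic energy between the separate, relaxed molecules of the two sides at B3LYP/6-31G(d)//B3LYP-D3(BJ)/def2-SVP in the gas phase. Going from B3LYP-D3(BJ)/def2-SVP to B3LYP/6-31G(d)//B3LYP-D3(BJ)/def2-SVP, in electronic energy in the gas phase, moves the barrier, counted from the reactant at its lowest located minimum, by 0.8 kcal/mol, which counts as about the same.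

Next comes B3LYP-D3(BJ)/def2-TZVP, which keeps the functional of the geometry's own level and changes the basis set. What do we find there? The saddle point lies at a barrier of 24.0 kcal/mol in electronic energy above the reactant at its lowest located minimum at B3LYP-D3(BJ)/def2-TZVP//B3LYP-D3(BJ)/def2-SVP in the gas phase. Between the two sides we now write a -18.1 kcal/mol reaction energy in electronic energy between the separate, relaxed molecules of the two sides at B3LYP-D3(BJ)/def2-TZVP//B3LYP-D3(BJ)/def2-SVP in the gas phase. Going from B3LYP-D3(BJ)/def2-SVP to B3LYP-D3(BJ)/def2-TZVP//B3LYP-D3(BJ)/def2-SVP, in electronic energy in the gas phase, lowers the barrier, counted from the reactant at its lowest located minimum, by 5.7 kcal/mol.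

One last round remains. What does it give for the same structures? With the basis set we have just used and another functional, we have a barrier of 20.0 kcal/mol in electronic energy above the reactant at its lowest located minimum at PBE0-D3(BJ)/def2-TZVP//B3LYP-D3(BJ)/def2-SVP in the gas phase. The balance of the step reads as a -21.3 kcal/mol reaction energy in electronic energy between the separate, relaxed molecules of the two sides at PBE0-D3(BJ)/def2-TZVP//B3LYP-D3(BJ)/def2-SVP in the gas phase. Going from B3LYP-D3(BJ)/def2-SVP to PBE0-D3(BJ)/def2-TZVP//B3LYP-D3(BJ)/def2-SVP, in electronic energy in the gas phase, lowers the barrier, counted from the reactant at its lowest located minimum, by 9.7 kcal/mol.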